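`C/[CH:9]=[CH:6]\[NH:5]C`

The bonds to be made and altered lie among N5, C6 and C9 of `C/[CH:9]=[CH:6]\[NH:5]C>>C[C@@H:9]1[CH-:6][N@@H+:5]1C`. In this step a carbon-nitrogen bond forms and a carbon-carbon double bond becomes a single bond; the steps of its class, steps that start from one molecule, taken from a public data set and computed anew, all share this pattern of bonds between the same elements. The class takes in which changing bonds share an atom and leaves out all else in a structure; in size the members go up to 10 non-hydrogen atoms.

The reactant is an open-chain enamine of five non-hydrogen atoms. N5 is a secondary amine nitrogen: it carries one hydrogen and one methyl group, and its third bond runs to C6. C6 is a vinylic carbon with one hydrogen, joined by the double bond to C9, which carries one hydrogen and the second methyl group. As drawn, the double bond is cis: N5 on C6 and the methyl group on C9 stand on the same side. N5 and C9 are linked through C6, and this one molecule supplies both ends of the new bond. N5-C9 is the new bond, and C6-C9 drops to a single bond. The product holds a three-membered ring of N5, C6 and C9. In it N5 bears a formal positive charge, C6 bears a formal negative charge and one hydrogen, and C9 is a new stereocentre; N5 is also drawn as a stereocentre. The two formal charges balance, leaving the molecule neutral overall.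

The geometries come from B3LYP-D3(BJ)/def2-SVP; the barriers, electronic energies in the gas phase, count from the minimum at the reactant end of the path. Between M06-2X/def2-TZVP and ωB97M-V/def2-TZVP this step's barrier moves by -0.8 kcal/mol: from 78.3 kcal/mol to 77.5 kcal/mol. Its class, 96 steps computed alike, has a median of -1.2 kcal/mol for that change, with eight of ten from -2.0 kcal/mol to 0.0 kcal/mol: this step lies inside that span. What carries over to a next step computed alike is the barrier at M06-2X/def2-TZVP plus the class's median, with an allowance of 1.2 kcal/mol, as an estimate of the barrier at ωB97M-V/def2-TZVP: it held in eight of ten or more of these steps. Taken as it is, this step's barrier at M06-2X/def2-TZVP misses the one at ωB97M-V/def2-TZVP by 0.8 kcal/mol; once the median is added the distance is 0.4 kcal/mol (the sum: 77.1 kcal/mol): within the allowance. This step is itself among the 96 steps counted.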